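Student: Which bonds have to be made and broken in this step, and what barrier does it have: `C[CH:6]=O.[H]/[N:4]=[CH:9]/ON>>C[C:6](=O)[NH:4][CH2:9]ON`?

Tutor: A carbon-hydrogen bond forms, a carbon-nitrogen bond forms, a carbon-hydrogen bond breaks and a carbon-nitrogen double bond becomes a single bond: this step and the other members of its class, steps that start from two molecules, taken from a public data set and computed anew, share this pattern of bonds. Membership goes by the changing bonds and by which of them share an atom, not by what else the molecules bear; the largest member has 9 non-hydrogen atoms.

Take the labels in turn. H6-C9 and C6-N4 are the two bonds to make, C6-H6 is the one to break, and C9-N4 drops to a single bond. One molecule, `C[CH:6]=O`, is acetaldehyde. Its carbonyl carbon C6 bears a methyl group, a double bond to oxygen and the hydrogen H6. The other, `[H]/[N:4]=[CH:9]/ON`, is an imine. N4 bears one hydrogen and the double bond to C9, and C9 bears one hydrogen and the aminooxy group, whose oxygen links C9 to a terminal amino nitrogen. The hydrogen H6 moves between the two carbons, and N4 takes its place on C6. At the saddle point the reacting atoms C6, H6, C9 and N4 form a ring of four atoms. The product, `C[C:6](=O)[NH:4][CH2:9]ON`, is an amide: the new C6-N4 bond joins the acetyl carbon to N4, which bears one hydrogen, and the new H6-C9 bond means that C9 now bears two hydrogens, N4 and the aminooxy oxygen.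

Counted from the separated molecules: electronic energies, gas phase, geometries from B3LYP-D3(BJ)/def2-SVP throughout. 48.2 kcal/mol at B3LYP-D3(BJ)/def2-SVP, 53.1 kcal/mol at ωB97M-V/def2-TZVP: this step's barrier moves by +4.9 kcal/mol between the two. The 32 steps of its class computed alike show +4.4 kcal/mol in the median for that change, eight of ten between +3.1 kcal/mol and +6.6 kcal/mol: this step lies inside that span. The barrier at ωB97M-V/def2-TZVP of a next step computed alike is estimated by its barrier at B3LYP-D3(BJ)/def2-SVP with the class's median added, give or take 2.2 kcal/mol: eight of ten or more of the counted steps lay inside. Taken as it is, this step's barrier at B3LYP-D3(BJ)/def2-SVP misses the one at ωB97M-V/def2-TZVP by 4.9 kcal/mol; the class's median added gives a sum of 52.6 kcal/mol, 0.5 kcal/mol away: within the allowance. This step belongs to the 32 steps counted.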